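Let us write the step on the board, `C/[CH:7]=[CH:5]/[CH:6]=[CH2:8].Fc1ccccc1C[CH:3]=[O:4]>>C[C@H:7]1[CH:5]=[CH:6][CH2:8][O:4][C@@H:3]1Cc1ccccc1F`, and name the bonds it asks of us: C7-C3 forms and C8-O4 forms. Alongside those two new bonds, C3-O4 drops to a single bond, C7-C5 drops to a single bond, C6-C8 drops to a single bond, and C5-C6 rises to a double bond. Now we read the drawing. C7 carries the methyl group, C8 is the methylene end of the chain, and C3 carries a methylene group that links it to a fluorinated benzene ring. In the product, C7, C5, C6, C8, O4 and C3 make up a ring of six atoms, with O4 bound to both C3 and C8. The step drawn here, read from left to right, is a hetero-Diels-Alder reaction of a diene with a heterodienophile.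

At the saddle point between the two sides, the reacting atoms form a ring of six atoms, and the shape is exo. We optimise the saddle point and the minima on both sides at B3LYP-D3(BJ)/def2-SVP, and every other level we take up is a single point on those structures. How high is the barrier on these structures, and how far does that number differ from level to level? To start, the level is B3LYP-D3(BJ)/def2-SVP in the gas phase, the energies are given in electronic energy and a barrier is counted from the separated molecules, unless something else is named.

The calculation gives a barrier of 19.4 kcal/mol above the separated molecules, in electronic energy at B3LYP-D3(BJ)/def2-SVP in the gas phase. For the step as a whole, we write down a -26.8 kcal/mol reaction energy between the separate, relaxed molecules of the two sides, in electronic energy at B3LYP-D3(BJ)/def2-SVP in the gas phase.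

Now we keep the basis set and take B3LYP/def2-SVP. Here we have a barrier of 30.7 kcal/mol above the separated molecules, in electronic energy at B3LYP/def2-SVP//B3LYP-D3(BJ)/def2-SVP in the gas phase. Across the step, this calculation has a -17.9 kcal/mol reaction energy between the separate, relaxed molecules of the two sides, in electronic energy at B3LYP/def2-SVP//B3LYP-D3(BJ)/def2-SVP in the gas phase. We note the shift beside it on the board. Set against B3LYP-D3(BJ)/def2-SVP, B3LYP/def2-SVP//B3LYP-D3(BJ)/def2-SVP raises the barrier, counted from the separated molecules, by 11.3 kcal/mol; both barriers are in electronic energy in the gas phase.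

Next on the board is a pair with a common basis set, M06-2X/6-311+G(d,p) and ωB97X-D/6-311+G(d,p). The first member of the pair yields a barrier of 23.8 kcal/mol above the separated molecules, in electronic energy at M06-2X/6-311+G(d,p)//B3LYP-D3(BJ)/def2-SVP in the gas phase. For the two sides of the step, we then find a -28.7 kcal/mol reaction energy between the separate, relaxed molecules of the two sides, in electronic energy at M06-2X/6-311+G(d,p)//B3LYP-D3(BJ)/def2-SVP in the gas phase. Set against B3LYP-D3(BJ)/def2-SVP, M06-2X/6-311+G(d,p)//B3LYP-D3(BJ)/def2-SVP raises the barrier, counted from the separated molecules, by 4.4 kcal/mol; both barriers are in electronic energy in the gas phase.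

The second member of the pair brings a barrier of 25.2 kcal/mol above the separated molecules, in electronic energy at ωB97X-D/6-311+G(d,p)//B3LYP-D3(BJ)/def2-SVP in the gas phase. Beside it we write a -27.0 kcal/mol reaction energy between the separate, relaxed molecules of the two sides, in electronic energy at ωB97X-D/6-311+G(d,p)//B3LYP-D3(BJ)/def2-SVP in the gas phase. Set against B3LYP-D3(BJ)/def2-SVP, ωB97X-D/6-311+G(d,p)//B3LYP-D3(BJ)/def2-SVP raises the barrier, counted from the separated molecules, by 5.8 kcal/mol; both barriers are in electronic energy in the gas phase.

That leaves one entry on our list, ωB97M-V/def2-TZVP, which has a basis set of its own. The saddle point there comes out with a barrier of 25.8 kcal/mol above the separated molecules, in electronic energy at ωB97M-V/def2-TZVP//B3LYP-D3(BJ)/def2-SVP in the gas phase. The step as a whole carries a -27.1 kcal/mol reaction energy between the separate, relaxed molecules of the two sides, in electronic energy at ωB97M-V/def2-TZVP//B3LYP-D3(BJ)/def2-SVP in the gas phase. Set against B3LYP-D3(BJ)/def2-SVP, ωB97M-V/def2-TZVP//B3LYP-D3(BJ)/def2-SVP raises the barrier, counted from the separated molecules, by 6.4 kcal/mol; both barriers are in electronic energy in the gas phase.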